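What strikes the eye in `COc1cccc([C@H:2]([F:1])[CH2:3][SiH2:7]C)c1>>COc1cccc([CH:2]=[CH2:3])c1.C[SiH2:7][F:1]` is a silyl group on C3 and a fluorine atom on C2, neighbours in one short chain. As drawn, from left to right, this step is a four-centre beta-elimination of a 2-substituted ethylsilane. C2 also carries the aryl ring, with the methoxy group meta to the side chain, and Si7 also carries a methyl group. As drawn, the Si7-F1 bond forms, the Si7-C3 and C2-F1 bonds break, and C3-C2 rises to a double bond.

The forecaster pictured fluorine moving over to silicon with both old bonds opening in one motion. The forecaster reasoned that fluorine should depart with negative charge, and that C2 should take on positive character. It argued that the aryl ring on the benzylic C2 should stabilize that charge. The meta methoxy group was thought to give little net help. The forecaster reasoned that the silyl group on C3 should stabilize the same charge through the breaking Si7-C3 bond. These two aids should lower the barrier, but the forecaster expected the unassisted charge separation and the four-centre arrangement to cost energy. At the saddle point the Si7-C3 bond should be considerably stretched but still present. The Si7-F1 bond should already be forming and should still exceed its final length, since silicon would readily accept a fifth contact. Bond making and bond breaking should be roughly balanced, and the forecaster concluded that the transition state would lie in the middle of the path.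

What follows is enthalpy at B3LYP-D3(BJ)/def2-TZVP on geometries from B3LYP-D3(BJ)/def2-SVP in the gas phase, with each barrier counted from the reactant at its lowest located minimum, wherever nothing else is named. The optimised saddle point carries a single imaginary frequency of 419i cm-1. The calculation gives a 26.0 kcal/mol barrier in enthalpy above the reactant at its lowest located minimum at B3LYP-D3(BJ)/def2-TZVP//B3LYP-D3(BJ)/def2-SVP in the gas phase. The blind forecast of 27.0 kcal/mol for the barrier in enthalpy above the reactant at its lowest located minimum at B3LYP-D3(BJ)/def2-TZVP//B3LYP-D3(BJ)/def2-SVP in the gas phase was 1.0 kcal/mol too high, which counts as a hit. For the step as a whole, the products `C=Cc1cccc(OC)c1` and `C[SiH2]F` stand at a reaction energy of -21.4 kcal/mol in enthalpy between the separate, relaxed molecules of the two sides at B3LYP-D3(BJ)/def2-TZVP//B3LYP-D3(BJ)/def2-SVP in the gas phase.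

The geometry comes next, beginning with the bond that silicon gives up. The path starts with Si7-C3 measuring 1.91 Å at the reactant end of the path, and the saddle point has Si7-C3 measuring 2.07 Å at the transition state. The forecast of 2.30 Å for Si7-C3 was 0.23 Å too long. The new bond on silicon comes next. The step ends with Si7-F1 measuring 1.64 Å at the product end of the path, and the saddle point has Si7-F1 measuring 1.90 Å at the transition state. The forecast of 1.95 Å for Si7-F1 was 0.05 Å too long, which counts as a hit. The remaining bond, the one from carbon to fluorine, runs from C2-F1 measuring 1.40 Å at the reactant end of the path to C2-F1 measuring 1.95 Å at the transition state. Of the stretching of the three forming and breaking bonds in the imaginary mode, C2-F1 makes up 60%.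

The electronic side of the same structure can be read from its bonds. Charges are IAO charges and bond orders are Wiberg bond orders in the IAO basis, at B3LYP-D3(BJ)/def2-SVP. The saddle point has Si7-F1 with a bond order of 0.34 at the transition state, Si7-C3 with a bond order of 0.57 and C2-F1 with a bond order of 0.28. Between the two carbons stands C3-C2 with a bond order of 1.28.

How far has each bond travelled? C2-F1 has covered 68% of the way to its product bond order. Si7-C3 has covered 36% of the way to its product bond order. Si7-F1 has covered 48% of the way to its product bond order. At the transition state, C2-F1 is further along than Si7-C3. On average the three forming and breaking bonds stand at 51% of their change in bond order at the transition state. The structure has a synchronicity of 0.83 at the transition state. The blind forecast that the transition state would be central holds: the saddle point is central.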